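The bond to be made in `C[c:5]1[c:3](O)o[c:8](O)[cH:9]1>>C[C:5]1=[CH:9][C@@:8]2(O)O[C@:3]21O` is C3-C8, and no bond is broken outright. Steps of two public data sets, computed anew, with the same pattern of forming, breaking and order-changing bonds between the same elements make up its class. The reactant is a furan carrying three substituents. Its five-membered ring runs from the ring oxygen through C3, C5 and C9 to C8 and back to the oxygen. C3 and C8 are the two ring carbons bonded to that oxygen, and each bears a hydroxyl group; C5 bears a methyl group and C9 a hydrogen. In the Kekulé form C3 is doubly bonded to C5, and C8 to C9. C3 and C8 share the ring oxygen as a neighbour and have no bond to each other in the reactant. Each hydroxyl group stays on its carbon with its hydrogen, and the methyl group stays on C5. The step is an isomerisation of a neutral molecule: no atom enters or leaves, and no hydrogen shifts. Three bond orders change in the drawn structures. C3-C5 drops to a single bond, C8-C9 drops to a single bond, and C5-C9 rises to a double bond. New in the product `C[C:5]1=[CH:9][C@@:8]2(O)O[C@@:3]12O` are two rings that share the C3-C8 bond: a four-membered carbon ring of C3, C5, C9 and C8, and a three-membered ring of C3, C8 and the former furan oxygen. C3 and C8 now each bear a hydroxyl group, the bridging oxygen and two ring carbons, all through single bonds, and both are drawn as stereocentres. The geometries come from B3LYP-D3(BJ)/def2-SVP; the barriers, electronic energies in the gas phase, count from the minimum at the reactant end of the path. From M06-2X/def2-TZVP to ωB97M-V/def2-TZVP this step's barrier goes from 87.6 kcal/mol to 87.1 kcal/mol: by -0.5 kcal/mol. In its class, 59 steps computed alike, the same change comes to -1.2 kcal/mol in the median and to between -2.1 kcal/mol and -0.6 kcal/mol in eight of ten: this step lies over the upper end of that span. The barrier at M06-2X/def2-TZVP with the class's median added came within 0.9 kcal/mol of the barrier at ωB97M-V/def2-TZVP in eight of ten or more of these steps: allow for as much on a next step of the class. For this step too the sum came within the allowance: 86.4 kcal/mol, 0.7 kcal/mol from its barrier at ωB97M-V/def2-TZVP; that allowance is the span's longer side: a step can lie beyond the nearer end of the span and within the allowance; without the median added the miss is 0.5 kcal/mol; this step is one of the 59 steps counted.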